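What would somebody think who sees only the two drawn structures? The forecaster reasoned that a hydrogen leaves an oxygen for the neighbouring nitrogen with no outside partner to carry it. The starting molecule is `C/[C:1](=[N:4]\[OH:7])[C@H]1CO1`, drawn with a hydroxyl group on the nitrogen of a carbon-nitrogen double bond. The carbon of that double bond, C1, carries a methyl group and a three-membered ring of two carbons and one oxygen. In the labelled form `C/[C:1]([C@H]1CO1)=[N:4]\[OH:7]` the bond O7-H7 breaks and the bond N4-H7 forms. The outcome is `C[C+:1]([C@H]1CO1)[NH:4][O-:7]`, drawn with a formal positive charge on C1 and a formal negative charge on O7.

How would the hydrogen get across? The forecaster pictured it bridging the two neighbouring atoms in a tight triangle with bent and partial bonds. It reasoned that such an unassisted shift should be costly, and that the two groups on C1 should change the cost hardly at all. The forecaster thought the product should lie above the reactant, since a neutral arrangement would be traded for a charge-separated one with no surroundings to help. From an energy-raising step it inferred that the saddle point should stand close to the product. It expected the new bond to nitrogen to be the shorter of the two there.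

What has to be known first is where the hydrogen sits when the energy is at its top. The starting point is O7-H7 at 0.97 Å at the reactant end of the path. The optimised saddle point has O7-H7 at 1.29 Å at the transition state. On that distance, the forecast of 1.30 Å for O7-H7 came out 0.01 Å too long, which counts as a hit. And the other side of the triangle? There the structure shows N4-H7 at 1.13 Å. The forecast of 1.20 Å for N4-H7 came out 0.07 Å too long, which counts as a hit. For scale, the finished bond is N4-H7 at 1.04 Å at the product end of the path.

Is this really a saddle point for the transfer? The frequency analysis returns a single imaginary frequency of 1918i cm-1. As to the course of the path, the path has a single stage.

Lengths alone do not tell how much bonding has moved, and a definition is needed: by bond order is meant the Wiberg bond order in the IAO basis, by charge the IAO charge, at B3LYP-D3(BJ)/def2-SVP. At the top of the path one finds N4-H7 with a bond order of 0.55 at the transition state and O7-H7 with a bond order of 0.28. Counted against the whole change, on average the two forming and breaking bonds stand at 69% of their change in bond order. Concerning the place of the saddle point between the two ends, the blind forecast that the transition state would be late holds: this is a late transition state.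

Where does the product stand in energy? A convention comes before any value: what follows is electronic energy at ωB97M-V/def2-TZVP on geometries from B3LYP-D3(BJ)/def2-SVP in the gas phase wherever nothing else is named, with each barrier counted from the minimum at the reactant end of the path. Between the two ends the calculation gives a reaction energy in electronic energy between the minima at the two ends of the path at ωB97M-V/def2-TZVP//B3LYP-D3(BJ)/def2-SVP in the gas phase that comes to 12.6 kcal/mol.

How high is the climb, and does the answer depend on the functional? A look across methods comes next: keeping the structures of the saddle point and of the minima on both sides as B3LYP-D3(BJ)/def2-SVP gave them, the barrier in electronic energy above the minimum at the reactant end of the path in the gas phase is 54.4 kcal/mol at B3LYP-D3(BJ)/def2-SVP, 56.9 kcal/mol at M06-2X/def2-TZVP and 56.6 kcal/mol at ωB97M-V/def2-TZVP. For the height, the blind forecast of 54.0 kcal/mol for the barrier in electronic energy above the minimum at the reactant end of the path at ωB97M-V/def2-TZVP//B3LYP-D3(BJ)/def2-SVP in the gas phase came out 2.6 kcal/mol too low.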